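`C=C[N:9](O)[CH2:4][O:5][CH:6]=C`

Question: what does replacing the vinyl group on N9 by a trans diazenyl group do to the barrier and to the transition state of this formaldehyde extrusion?

One bond has to be made, N9-C6, and two have to be broken, C6-O5 and C4-N9. The drawn structures also show C4-O5 going from a single bond in the reactant to the double bond of formaldehyde. The four reacting atoms N9, C4, O5 and C6 form a ring of four atoms at the transition state. The vinyl member starts from `C=C[N:9](O)[CH2:4][O:5][CH:6]=C` and the diazenyl (trans) member from `[H]/N=N/[N:9](O)[CH2:4][O:5][CH:6]=C`. The labelled reaction of the vinyl member is `C=C[N:9](O)[CH2:4][O:5][CH:6]=C>>[O:5]=[CH2:4].C=C[N:9](O)[CH:6]=C`.

The varied group sits directly on N9, an atom that takes on one bond and gives up another. The hydroxyl group on N9, the methylene C4, the oxygen O5 and the vinyl carbon C6 are the same in both reactants. Three things are open. How high is each barrier? How far has each bond at N9 come at the saddle point? What charge does N9 carry there?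

For the energies, what follows is electronic energy at ωB97M-V/def2-TZVP on geometries from B3LYP-D3(BJ)/def2-SVP in the gas phase wherever nothing else is named, with each barrier counted from the minimum at the reactant end of the path. The calculation finds that from the vinyl member to the diazenyl (trans) member the barrier in electronic energy above the minimum at the reactant end of the path at ωB97M-V/def2-TZVP//B3LYP-D3(BJ)/def2-SVP in the gas phase goes up by 6.8 kcal/mol, from 60.8 kcal/mol to 67.6 kcal/mol.

Now the transition states, for which bond orders are Wiberg bond orders in the IAO basis and charges are IAO charges, at B3LYP-D3(BJ)/def2-SVP. The bonds to ask about are the two at N9, the atom that bears the varied group. In the one structure, N9-C6 is further along than C4-N9 at the transition state of the vinyl member. In the other, at the transition state of the diazenyl (trans) member, C4-N9 is less advanced than N9-C6. The third bond, C6-O5, does not touch N9, and it is set against the breaking bond at N9 in each member. Here C6-O5 is further along than C4-N9 at the transition state of the vinyl member, and at the transition state of the diazenyl (trans) member, C6-O5 is further along than C4-N9.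

How evenly do the bonds change? By the computed bond orders, the synchronicity at the transition state of the vinyl member, 0.70, is larger than that at the transition state of the diazenyl (trans) member, 0.64. As to the place of the saddle point along the path, the transition state is central in both members.

Next comes the charge on the atom that carries the group: the charge on N9 at the transition state of the vinyl member, 0.13 e, is more negative than that at the transition state of the diazenyl (trans) member, 0.20 e. For the remaining quantities, the two members are about the same in the mean share of their change in bond order that the three forming and breaking bonds have made, the charge on C6, the charge on O5 and the charge on C4, all at the transition state.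

Where does the step end? At the product side, the reaction energy in electronic energy between the minima at the two ends of the path at ωB97M-V/def2-TZVP//B3LYP-D3(BJ)/def2-SVP in the gas phase for the vinyl member, 15.4 kcal/mol, is higher than that for the diazenyl (trans) member, 14.2 kcal/mol.

The geometry's own level comes last. The vinyl member has a barrier of 64.4 kcal/mol in electronic energy above the minimum at the reactant end of the path at B3LYP-D3(BJ)/def2-SVP in the gas phase for the vinyl member. The diazenyl (trans) member has a barrier of 73.1 kcal/mol in electronic energy above the minimum at the reactant end of the path at B3LYP-D3(BJ)/def2-SVP in the gas phase for the diazenyl (trans) member.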